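`C[CH:5]=[N+:2]=[N-:3].CCO[C:4]#[CH:1]>>CCO[C:4]1=[CH:1][C@@H:5](C)[N:2]=[N:3]1`

`[CH2:5]=[N+:2]=[N-:3].CCO[C:4]#[CH:1]>>CCO[C:4]1=[CH:1][CH2:5][N:2]=[N:3]1`

Each of the two reactions drawn here, read from left to right, is a 1,3-dipolar cycloaddition of a diazo compound to an alkyne.

The single change between the two structures is the group on C5: a methyl group in the methyl member, a hydrogen atom in the hydrogen member. C5 is a reacting atom that gains a bond, and the changed group sits directly on it. The diazo compound is diazoethane in the methyl member and diazomethane in the hydrogen member, each with the chain C5, N2, N3 and with N3 at its end. The partner in both is ethoxyacetylene: C1 is its terminal carbon, and C4 bears the ethoxy group. In both reactions C5-C1 and N3-C4 form, and no bond breaks as drawn; C5-N2 drops to a single bond, and C1-C4 drops from a triple to a double bond. Each product is a five-membered ring of C5, C1, C4, N3 and N2, with the ethoxy group on C4. In the methyl member's product, C5 is a stereocentre bearing the methyl group and one hydrogen; in the hydrogen member's product, it is a methylene carbon.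

Each structure is the one optimised in the gas phase, and the solvent model is laid on it by a single point; all barriers here are electronic energies from one level, B3LYP-D3(BJ)/def2-SVP; the zero of both barriers is the separated molecules; at 1.0 kcal/mol or less a gap counts as too close to call.

In the gas phase, the methyl member has a barrier of 11.5 kcal/mol and the hydrogen member one of 14.0 kcal/mol: the methyl member has the lower one, by 2.5 kcal/mol.

In a conductor-like polarizable continuum model of toluene one finds a barrier of 12.3 kcal/mol for the methyl member and of 14.8 kcal/mol for the hydrogen member; between the two lies a gap of 2.5 kcal/mol, the methyl member being the lower.

The change from the gas phase to the conductor-like model of toluene moves the methyl member's barrier by +0.8 kcal/mol and the hydrogen member's by +0.8 kcal/mol: taken as the hydrogen member's barrier less the methyl member's, the gap is +2.5 kcal/mol before the change and after, no move to the tenth.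

Across 326 counted pairs of 312 reactions in this class, 0.9 kcal/mol is the median size of a barrier's move and 0.3 kcal/mol that of a gap's; eight of ten gaps move by 0.7 kcal/mol or less; among the 225 pairs with a called gap in the gas phase the order is the same in the conductor-like model of toluene for 211, the other way round for none and too close to call for 14; this pair is one of those counted.

Where a further pair of the class comes in, the gap in the conductor-like model of toluene is usually found within 0.7 kcal/mol of the gap in the gas phase; a single barrier is another matter: its median move, 0.9 kcal/mol, is at least twice the gap's, 0.3 kcal/mol; the 0.7 kcal/mol comes from the spread of the gaps' moves and holds nothing of the error of the continuum model.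

The gap of this pair moves by 0.0 kcal/mol, which lies within the 0.7 kcal/mol of eight in ten; the methyl member has the lower barrier in the gas phase and in the conductor-like model of toluene alike: the order holds.

How often such an estimate holds was counted on some computed cases of the class; for further cases it may hold less often.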